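`C[C:8](=[O:9])[SiH:7](C)C`

The bonds to deal with are Si7-O9, which has to be made, and Si7-C8, which has to be broken, as read off `C[C:8](=[O:9])[SiH:7](C)C>>C[C:8][O:9][SiH:7](C)C`. The step drawn here, read from left to right, is a 1,2-shift of silicon from carbon to oxygen in an acylsilane. On the left stands the acylsilane: C8 is a carbonyl carbon, double-bonded to O9, and it carries a methyl group and Si7. Si7 carries one hydrogen and two methyl groups, and in this molecule it has no bond to O9. On the right stands a siloxycarbene: O9 lies between C8 and Si7, with one single bond to each. Si7-O9 is the new bond, and Si7-C8 is lost. C8-O9 drops to a single bond. C8 has two neighbours on this side, its methyl group and O9, and the drawing gives it no hydrogen and no charge. C8 is the carbene carbon.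

The geometries come from B3LYP-D3(BJ)/def2-SVP and stay the same at both levels; by reaction energy is meant the difference between the reactant and the product, each at its lowest located minimum; the comparison is of electronic energies in the gas phase. From M06-2X/def2-TZVP to ωB97M-V/def2-TZVP this step's reaction energy goes from 24.0 kcal/mol to 24.5 kcal/mol; the shift is +0.5 kcal/mol. Within the class, over 105 counted steps, the median shift is +0.6 kcal/mol, with eight of ten between +0.3 kcal/mol and +0.8 kcal/mol; this step, one of those counted, lies inside that span. On a further step of the class, the reaction energy at ωB97M-V/def2-TZVP is estimated as the one at M06-2X/def2-TZVP plus 0.6 kcal/mol, allowing 0.3 kcal/mol, as far as that span reaches from the median; that margin is on the change of level alone. For this step the rule yields 24.0 kcal/mol plus 0.6 kcal/mol, that is 24.6 kcal/mol; the calculation at ωB97M-V/def2-TZVP has 24.5 kcal/mol, a gap of 0.1 kcal/mol, inside the margin.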